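Where between reactant and product does the saddle point of this step lie? The step as drawn: `N#CC1CCC[C:2](=[O+:5][O-:3])[CH2:4]CC1>>N#C[C@H]1CCC/[C:2]([O:5][OH:3])=[CH:4]\CC1`. The step drawn here, read from left to right, is a 1,4-shift of a hydrogen from the syn alkyl group of a carbonyl oxide to its end oxygen. Hydrogen shifts across the eight-membered ring were not computed, so the 1,4-shift is not shown to be the fastest path of this carbonyl oxide.

Reading the structures first. The eight-membered ring carries a cyano group on one carbon and the carbonyl oxide unit on another, C2. O5 is bonded to C2 and bears the positive formal charge; O3 is the end oxygen and bears the negative one. C4 is the ring carbon next to C2, and H4 sits on it. H4-C4 breaks and H4-O3 forms. In the same step C4-C2 rises to a double bond and C2-O5 drops to a single bond.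

How long are the two bonds to H4 at the saddle point? For a starting point, the reactant has an H4-C4 distance of 1.11 Å at the reactant end of the path. The optimised saddle point has lengths of 1.38 Å for H4-O3 and 1.33 Å for H4-C4 at the transition state. The product has an H4-O3 distance of 0.97 Å at the product end of the path.

By bond order is meant the Wiberg bond order in the IAO basis, by charge the IAO charge, at B3LYP-D3(BJ)/def2-SVP. How far has each bond come, and does one of them run ahead? The saddle point has a bond order of 0.36 for H4-O3 at the transition state and a bond order of 0.51 for H4-C4. H4-O3 stands at 40% of its change in bond order, and H4-C4 stands at 44% of its change in bond order. H4-C4 and H4-O3 are about equally far along at the transition state, with a synchronicity of 0.96 at the transition state. On the ring side, the same structure has a bond order of 1.31 for C4-C2 at the transition state and a bond order of 1.32 for C2-O5. This is a central transition state, and the path runs in one stage.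

Does the charge on the travelling hydrogen change on the way? The calculation has 0.17 e on H4 at the reactant end of the path and 0.24 e on H4 at the transition state.

Now the height of the climb. Unless something else is named, barriers are counted from the minimum at the reactant end of the path and given in electronic energy, in the gas phase, at ωB97M-V/def2-TZVP//B3LYP-D3(BJ)/def2-SVP. The calculation gives a 14.4 kcal/mol barrier at ωB97M-V/def2-TZVP//B3LYP-D3(BJ)/def2-SVP in the gas phase, in electronic energy, above the minimum at the reactant end of the path.

And with a continuum around the molecule? At B3LYP-D3(BJ)/def2-SVP, in electronic energy, the SMD (solvation model based on density) continuum model of acetonitrile in place of the gas phase raises the barrier, counted from the reactant at its lowest located minimum, by 2.3 kcal/mol.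

Where does the step end? It ends at a reaction energy of -20.6 kcal/mol at ωB97M-V/def2-TZVP//B3LYP-D3(BJ)/def2-SVP in the gas phase, in electronic energy, between the minima at the two ends of the path.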